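The question is how high the barrier of `Brc1cccc[c:3]1[N+:1]#[C-:9]>>Brc1cccc[c:3]1[C:9]#[N:1]` stands, and which number that word means.

In the reactant the ring carbon C3 carries the isocyanide group through N1, with C9 as its terminal carbon, and the ring carbon next to C3 carries a bromine atom. In the product C3 bears a cyano group, bonded through C9, with N1 at the end of the group. So C3-C9 forms and C3-N1 breaks. As drawn, from left to right, this step is a rearrangement of an isocyanide to a nitrile.

The forecaster pictured the group sliding across C3 with its internal bonding largely preserved. The forecaster reasoned that an intact migrating fragment would ease the barrier. The forecaster expected energy to be released because a carbon-carbon single bond and a normal cyano group would replace a weaker carbon-nitrogen bond and a charge-separated isocyanide linkage. The forecaster judged that the aryl ring and the bromine should shift either number only slightly.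

Unless something else is named, an energy here is an electronic energy at ωB97M-V/def2-TZVP on geometries from B3LYP-D3(BJ)/def2-SVP in the gas phase, and a barrier is counted from the reactant at its lowest located minimum. The calculation finds a 37.2 kcal/mol barrier in electronic energy above the reactant at its lowest located minimum at ωB97M-V/def2-TZVP//B3LYP-D3(BJ)/def2-SVP in the gas phase. The blind forecast of 38.0 kcal/mol for the barrier in electronic energy above the reactant at its lowest located minimum at ωB97M-V/def2-TZVP//B3LYP-D3(BJ)/def2-SVP in the gas phase was 0.8 kcal/mol too high, which counts as a hit. Across the step from `[C-]#[N+]c1ccccc1Br` to `N#Cc1ccccc1Br` stands a reaction energy of -19.7 kcal/mol in electronic energy between the separate, relaxed molecules of the two sides at ωB97M-V/def2-TZVP//B3LYP-D3(BJ)/def2-SVP in the gas phase. The blind forecast of -23.0 kcal/mol for the reaction energy in electronic energy between the separate, relaxed molecules of the two sides at ωB97M-V/def2-TZVP//B3LYP-D3(BJ)/def2-SVP in the gas phase was 3.3 kcal/mol too low.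

Now the same saddle point in other kinds of energy. Counting zero-point energy yields a 35.6 kcal/mol barrier in electronic energy with zero-point energy above the reactant at its lowest located minimum at ωB97M-V/def2-TZVP//B3LYP-D3(BJ)/def2-SVP in the gas phase. On the geometry's own level, going from electronic energy to electronic energy with zero-point energy at B3LYP-D3(BJ)/def2-SVP in the gas phase lowers the barrier, counted from the reactant at its lowest located minimum, by 1.6 kcal/mol.

The enthalpy of activation is the enthalpy difference between the transition state and the reactant: electronic energy plus zero-point and thermal energy plus the pressure-volume term. That quantity comes out as a 35.5 kcal/mol barrier in enthalpy above the reactant at its lowest located minimum at ωB97M-V/def2-TZVP//B3LYP-D3(BJ)/def2-SVP in the gas phase. Going from electronic energy to enthalpy at B3LYP-D3(BJ)/def2-SVP in the gas phase lowers the barrier, counted from the reactant at its lowest located minimum, by 1.8 kcal/mol.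

The next kind brings a 35.9 kcal/mol barrier in free energy (harmonic, 1 atm) above the reactant at its lowest located minimum at ωB97M-V/def2-TZVP//B3LYP-D3(BJ)/def2-SVP in the gas phase. Going from electronic energy to free energy (harmonic, 1 atm) at B3LYP-D3(BJ)/def2-SVP in the gas phase lowers the barrier, counted from the reactant at its lowest located minimum, by 1.3 kcal/mol. Treating the low modes separately gives a 35.9 kcal/mol barrier in free energy (low modes after Grimme, 1 atm) above the reactant at its lowest located minimum at ωB97M-V/def2-TZVP//B3LYP-D3(BJ)/def2-SVP in the gas phase. Going from electronic energy to free energy (low modes after Grimme, 1 atm) at B3LYP-D3(BJ)/def2-SVP in the gas phase lowers the barrier, counted from the reactant at its lowest located minimum, by 1.4 kcal/mol. With the other standard state the harmonic treatment gives a 35.9 kcal/mol barrier in free energy (harmonic, 1 M) above the reactant at its lowest located minimum at ωB97M-V/def2-TZVP//B3LYP-D3(BJ)/def2-SVP in the gas phase. The low-mode treatment in that standard state gives a 35.9 kcal/mol barrier in free energy (low modes after Grimme, 1 M) above the reactant at its lowest located minimum at ωB97M-V/def2-TZVP//B3LYP-D3(BJ)/def2-SVP in the gas phase.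

The same geometries can also be taken to other levels. The barrier in electronic energy above the reactant at its lowest located minimum in the gas phase, always with the saddle point and the minima on both sides as optimised at B3LYP-D3(BJ)/def2-SVP, comes to 42.3 kcal/mol at B3LYP-D3(BJ)/def2-SVP, 37.9 kcal/mol at PBE0-D3(BJ)/def2-TZVP, 42.2 kcal/mol at ωB97X-D/def2-SVP, 39.2 kcal/mol at ωB97X-D/def2-TZVP and 37.2 kcal/mol at ωB97M-V/def2-TZVP. Taken one at a time, set against B3LYP-D3(BJ)/def2-SVP, ωB97X-D/def2-SVP//B3LYP-D3(BJ)/def2-SVP moves the barrier, counted from the reactant at its lowest located minimum, by 0.0 kcal/mol, which counts as about the same, both in electronic energy in the gas phase. Next, set against B3LYP-D3(BJ)/def2-SVP, ωB97X-D/def2-TZVP//B3LYP-D3(BJ)/def2-SVP lowers the barrier, counted from the reactant at its lowest located minimum, by 3.1 kcal/mol, both in electronic energy in the gas phase. Then, set against B3LYP-D3(BJ)/def2-SVP, PBE0-D3(BJ)/def2-TZVP//B3LYP-D3(BJ)/def2-SVP lowers the barrier, counted from the reactant at its lowest located minimum, by 4.4 kcal/mol, both in electronic energy in the gas phase.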